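Start with the groups around the reacting atoms in `CO[C:5]1=[C:8](C)[C@H:3]2[C:1](C(F)(F)F)=[CH:9][C@@H:7]1[C:6](=O)[O:11]2>>O=[C:6]=[O:11].CO[c:5]1[cH:7][cH:9][c:1](C(F)(F)F)[cH:3][c:8]1C`. As drawn, from left to right, this step is a retro-Diels-Alder loss of carbon dioxide from the bicyclic adduct of a 2-pyrone and an alkyne. In the reactant `CO[C:5]1=[C:8](C)[C@@H:3]2[O:11][C:6](=O)[C@H:7]1[CH:9]=[C:1]2C(F)(F)F`, C3 and C7 are the two bridgehead carbons, each bearing one hydrogen, and three bridges of two atoms run between them. One bridge is the lactone, with O11 attached to C3 and the carbonyl carbon C6 attached to C7. The second is the carbon-carbon double bond C5-C8: C5 is attached to C7 and bears a methoxy group, while C8 is attached to C3 and bears a methyl group. The third is the double bond C9-C1: C9 is attached to C7 and bears a hydrogen, while C1 is attached to C3 and bears a trifluoromethyl group. The two bonds that break are C7-C6 and C3-O11, and both belong to the lactone bridge. That bridge leaves as `O=[C:6]=[O:11]`, in which O11-C6 rises to a double bond and C6 bears two oxygens. What is new in `CO[c:5]1[cH:7][cH:9][c:1](C(F)(F)F)[cH:3][c:8]1C` is the benzene ring through C1, C3, C8, C5, C7 and C9. C7-C9, C7-C5, C1-C3 and C3-C8 gain double-bond character in that ring, and C9-C1 and C5-C8 give up part of theirs. C3 and C7 now each bear one hydrogen and two ring neighbours. B3LYP-D3(BJ)/def2-SVP, gas phase, for energies, geometries and harmonic frequencies alike; in this class one molecule passes through the saddle point, and both barriers count from the reactant at its lowest located minimum. At absolute zero the vibrations still hold energy, the zero-point energy; its change up to the saddle point corrects the electronic barrier. In electronic energy the barrier is 11.7 kcal/mol, with zero-point energy 10.2 kcal/mol: this step's correction comes to -1.5 kcal/mol. Over 356 counted steps of the class: a median correction of -1.7 kcal/mol, -1.9 kcal/mol to -1.5 kcal/mol for four in five; this step's correction lies at the upper end of that range. For a further step of the class: its electronic barrier less 1.7 kcal/mol, margin 0.2 kcal/mol: enough in at least four of five counted steps. Checked on this step itself: 10.0 kcal/mol from the rule, 10.2 kcal/mol from the calculation, a distance of 0.2 kcal/mol, inside the margin.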